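`CC(=O)OC[C:6]1=[C:4](Cl)[C:10](=[O:8])[C:9](=[O:1])[O:2]1>>CC(=O)OC[C:6]([C:4](Cl)=[C:10]=[O:8])=[O:2].[C-:9]#[O+:1]`
`CC(=O)c1ccc([C:6]2=[C:4](Cl)[C:10](=[O:8])[C:9](=[O:1])[O:2]2)cc1>>CC(=O)c1ccc([C:6]([C:4](Cl)=[C:10]=[O:8])=[O:2])cc1.[C-:9]#[O+:1]`
Taken from left to right as drawn, the one reaction is a loss of carbon monoxide from a furan-2,3-dione to an alpha-oxoketene and so is the other.

The single change between the two structures is the group on C6: an acetoxymethyl group in the acetoxymethyl member, a 4-acetylphenyl group in the 4-acetylphenyl member. The left-hand side of each reaction is one molecule with a five-membered ring. The ring atoms are C6, C4, C10, C9 and O2; chlorine is bonded to C4, and the carbonyl oxygens O8 and O1 are bonded to C10 and C9. The right-hand side is two molecules: carbon monoxide, made up of C9 and O1, and an open chain with a ketone at C6 and a ketene at C4 and C10. Two bonds break in both reactions, O2-C9 and C9-C10, and the ring opens. The right-hand side joins no new pair of atoms; its new bonds are multiple bonds between atoms that are already neighbours. O2-C6 rises to a double bond, C10-C4 rises to a double bond, and C9-O1 rises to a triple bond, while C4-C6 drops to a single bond. The varied group is bonded to C6 on both sides, so it sits on an atom whose bonds change. In the acetoxymethyl member a methylene carbon is attached to C6, and the acetoxy oxygen is bonded to that methylene carbon. In the 4-acetylphenyl member a phenyl ring carbon is attached to C6, and the acetyl group stands para to that carbon.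

A difference of 1.0 kcal/mol or less is too close to call; above that, the lower reaction energy is the more negative or less positive one; structures are not part of the comparison: reactants and products are those of B3LYP-D3(BJ)/def2-SVP, and so are the harmonic frequencies; either member's reaction energy is a difference between the separate, relaxed molecules of the two sides: right-hand side less left-hand side; neither the level nor the medium changes: each number is a reaction energy at B3LYP-D3(BJ)/def2-SVP in the gas phase; a molecule's zero-point-corrected energy takes in, beside the electronic energy, the energy that its harmonic vibrations keep at absolute zero. In electronic energy the reaction energy of the acetoxymethyl member is 22.1 kcal/mol and that of the 4-acetylphenyl member 28.8 kcal/mol, so that the acetoxymethyl member lies 6.7 kcal/mol lower. In the zero-point-corrected energy, 18.0 kcal/mol is computed as the reaction energy of the acetoxymethyl member, 24.6 kcal/mol as that of the 4-acetylphenyl member; the two differ by 6.6 kcal/mol, with the acetoxymethyl member the lower. The 4-acetylphenyl member's reaction energy less the acetoxymethyl member's equals the energy of an exchange on paper, in which the 4-acetylphenyl member's reaction runs forwards and the acetoxymethyl member's backwards. The step from electronic energy to the zero-point-corrected energy changes the reaction energy of the acetoxymethyl member by -4.1 kcal/mol and that of the 4-acetylphenyl member by -4.2 kcal/mol; the difference between the two changes by 0.1 kcal/mol, from +6.7 kcal/mol to +6.6 kcal/mol. In this class, where 341 pairs of 235 reactions are counted, the median shift of a reaction energy is 4.3 kcal/mol in size, the median change of a difference 0.1 kcal/mol; eight in ten differences change by 0.2 kcal/mol or less; 196 pairs can be ranked in electronic energy, and in the zero-point-corrected energy the ranking is unchanged in 193, reversed in none and lost, as too close, in 3; this pair is part of that count. If the pair is a new one of this class, take the difference as it stands in electronic energy and use that value in the zero-point-corrected energy: eight pairs out of ten stay within 0.2 kcal/mol; the ranking is kept in 193 of 196 ranked pairs; one reaction energy alone shifts by 4.3 kcal/mol in the median, at least double the 0.1 kcal/mol of a difference; what is measured is the change of the kind of energy, not the error of the harmonic treatment. The rule, applied to this pair, misses by 0.1 kcal/mol, within the 0.2 kcal/mol allowed; the acetoxymethyl member stays the lower member, in electronic energy and in the zero-point-corrected energy.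

How often such an estimate holds was counted on some computed cases of the class; for further cases it may hold less often.

The electronic reaction energies are better taken from ωB97M-V/def2-TZVP, which on the same geometries gives +16.0 kcal/mol for the acetoxymethyl member and +20.1 kcal/mol for the 4-acetylphenyl member.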